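In `COC(OC)[C@H:8]1[C:7](OC)=[C:6](OC)[C:3]1=O>>COC(OC)/[CH:8]=[C:7](/OC)[C:6](OC)=[C:3]=O`, a dimethoxymethyl group and one hydrogen sit on C8, one methoxy group sits on each of C7 and C6, and C3 carries the carbonyl oxygen. The reactant is a ketone whose carbonyl carbon lies in a four-membered carbocycle, and that ring also holds one carbon-carbon double bond. C8 is the saturated ring carbon and the one stereocentre of the molecule; it is bonded to the carbonyl carbon C3 on one side and to C7 on the other, and the ring double bond joins C7 to C6. C3-C8 breaks, the ring opens to a chain, and no new bond forms between any other pair of atoms. C3-C6 rises to a double bond, which leaves C3 at the end of the chain with two double bonds, one to C6 and one to its oxygen. C6-C7 drops to a single bond. C7-C8 rises to a double bond, drawn in the (E) form, and C8 is now a doubly bonded carbon that bears its hydrogen and the dimethoxymethyl group.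

33 reactions that we have computed ourselves make up a card (a summary in numbers, counted over reactions of one class) of this reaction's class: each is, as drawn, an electrocyclic ring opening of a cyclobutenone to a vinylketene; all of them start from a cyclobutenone with one group or two groups at position 4 and a substituted alkyl group at position 2, 3 or 4; of each the card counts the path that forms the new stereogenic double bond in the (E) form. The setting: electronic energy, ωB97M-V/def2-TZVP//B3LYP-D3(BJ)/def2-SVP, the gas phase; a barrier is measured from the minimum at the reactant end of the path. On the card the middle eight tenths of the barriers run from 26.1 kcal/mol to 30.9 kcal/mol, around a median of 28.2 kcal/mol. The card checks itself: one member is left out and estimated by the median of the rest, and so each in turn; the mean miss is 1.8 kcal/mol, and for 67% of the members the estimate comes within two kcal/mol. The other members' median gives this reaction 28.2 kcal/mol. The barrier that the calculation finds for this reaction is 33.6 kcal/mol. Of the card's barriers eight in ten fill a range, and this one lies over its upper end. By 5.4 kcal/mol the estimate is too low: a miss larger than the card's mean error, 1.8 kcal/mol. At the saddle point, for C3-C8 the card's middle eight tenths run from 2.08 Å to 2.17 Å, the card's estimate is 2.13 Å, the calculated length 2.34 Å.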